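`C[SiH:6](C)[O:3]/[CH:8]=[CH:4]\[CH:9]=[N:7]\C1CC1>>C[SiH:6](C)[N:7](C1CC1)/[CH:9]=[CH:4]\[CH:8]=[O:3]`

`C[SiH:6](C)[O:3]/[CH:8]=[CH:4]\[CH:9]=[N:7]\c1ccccc1Cl>>C[SiH:6](C)[N:7](c1ccccc1Cl)/[CH:9]=[CH:4]\[CH:8]=[O:3]`

As drawn, from left to right, either reaction is a 1,5-shift of a silyl group from oxygen to nitrogen.

The cyclopropyl member and the 2-chlorophenyl member share one reacting framework: a chain of five atoms, O3, C8, C4, C9 and N7, with a dimethylsilyl group on O3 at one end and an imine nitrogen at the other. The silicon atom Si6 carries two methyl groups and a hydrogen, and all three stay on it throughout. In each reactant, C8 and C4 are joined by a double bond, C4 and C9 by a single bond, and C9 and N7 by a double bond. Each reactant is thus the silyl ether of an enol that also bears an imine. In both reactions N7-Si6 forms and O3-Si6 breaks. In the same step, N7-C9 and C4-C8 each drop to a single bond, and C9-C4 and C8-O3 each rise to a double bond. The one group that differs between the members stands directly on N7, an atom that gains a bond in the reaction. In the cyclopropyl member this group is a saturated ring of three carbons. In the 2-chlorophenyl member it is a benzene ring with a chlorine on the carbon next to the point of attachment. Each product is an aldehyde with O3 as its carbonyl oxygen, and an enamine whose nitrogen N7 bears Si6, C9 and the varied group.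

The numbers compared are electronic energies at B3LYP-D3(BJ)/def2-SVP; the energies in both media rest on the geometries optimised in the gas phase; a barrier means, for both members, the height above the reactant at its lowest located minimum; which barrier is the lower is said only for gaps over 1.0 kcal/mol.

For the cyclopropyl member the barrier in the gas phase is 6.0 kcal/mol, for the 2-chlorophenyl member it is 5.9 kcal/mol, a gap of 0.1 kcal/mol: too close to call.

The cyclopropyl member's barrier stands at 7.3 kcal/mol and the 2-chlorophenyl member's at 5.0 kcal/mol in a conductor-like polarizable continuum model of acetonitrile: the 2-chlorophenyl member has the lower barrier, by 2.3 kcal/mol.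

The barriers move by +1.3 kcal/mol for the cyclopropyl member and by -0.9 kcal/mol for the 2-chlorophenyl member between the gas phase and the conductor-like model of acetonitrile; the gap, the 2-chlorophenyl member's barrier less the cyclopropyl member's, goes from -0.1 kcal/mol to -2.3 kcal/mol: a move of 2.2 kcal/mol.

Over 64 counted pairs, made of 57 reactions of this class, a gap moves by 1.6 kcal/mol in the median where a barrier moves by 1.1 kcal/mol (sizes alone), and by 2.4 kcal/mol or less in eight pairs of ten; where the gap is called in the gas phase, in 38 pairs, the order holds in the conductor-like model of acetonitrile in 30, turns in none and is too close to call in 8; this pair is one of those counted.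

As for a further pair of this class, the gap in the conductor-like model of acetonitrile is estimated as the gap in the gas phase, plus or minus 2.4 kcal/mol in eight cases of ten; the barriers themselves move no further in this class: 1.1 kcal/mol in the median against 1.6 kcal/mol; the 2.4 kcal/mol comes from the spread of the gaps' moves and says nothing of the error of the continuum model.

With 2.2 kcal/mol, the move of this pair's gap lies within the allowance of 2.4 kcal/mol; too close to call in the gas phase, the pair's order is called in the conductor-like model of acetonitrile: the 2-chlorophenyl member has the lower barrier.

How often such an estimate holds was counted on some computed cases of the class; for further cases it may hold less often.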